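`CC(=O)[N-:9]/[N+:7](C)=[N:3]/C.CC(=O)O[CH:1]=[CH2:6]>>CC(=O)O[C@H:1]1[N:9](C(C)=O)[N:7](C)[N:3](C)[CH2:6]1`

`C/[N:3]=[N+:7](\C)[N-:9]C(=O)C(F)(F)F.CC(=O)O[CH:1]=[CH2:6]>>CC(=O)O[C@H:1]1[N:9](C(=O)C(F)(F)F)[N:7](C)[N:3](C)[CH2:6]1`

The two reactions shown share their class: either one, taken from left to right as drawn, is a 1,3-dipolar cycloaddition of an azimine to an alkene.

Swap the acetyl group on N9 of the acetyl member for a trifluoroacetyl group and you have the trifluoroacetyl member: three fluorines stand where the acetyl group has three hydrogens, and the two drawings differ in nothing else. On the left-hand side of each reaction stand two molecules. One is the azimine, an open chain of three nitrogens, N3, N7 and N9, with a methyl group on N3, another on N7, a formal plus charge on N7, and a formal minus charge and the acyl group on N9. The other is vinyl acetate, in which C1 carries the acetoxy group and C6 is the methylene end of the double bond. On the right-hand side stands one molecule, a saturated five-membered ring of N9, N7, N3, C6 and C1, with no formal charges. Two bonds are new there: N3-C6 and N9-C1. N3-N7 drops to a single bond, and C6-C1 drops to a single bond. The changed group sits on N9 on both sides, on an atom that takes a new bond. Its carbonyl carbon is bonded straight to N9, and the three fluorines or hydrogens lie further off, on the carbon beyond the carbonyl. On the right-hand side, N9 is the ring atom between N7 and C1.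

Gas phase and electronic energy are common to the four reaction energies; lower means more negative or less positive, and a lower member is named only where the two differ by more than 1.0 kcal/mol; for both members the reaction energy is taken between the separate, relaxed molecules of the two sides, right-hand side less left-hand side; the structures of reactants and products were optimised once, at B3LYP-D3(BJ)/def2-SVP, and both levels use them.

The acetyl member's reaction energy at B3LYP-D3(BJ)/def2-SVP amounts to -51.5 kcal/mol, the trifluoroacetyl member's to -50.0 kcal/mol; the acetyl member's reaction energy is the lower of the two, by 1.5 kcal/mol.

The reaction energies at ωB97M-V/def2-TZVP are -54.3 kcal/mol (the acetyl member) and -51.4 kcal/mol (the trifluoroacetyl member), so that the acetyl member lies 2.9 kcal/mol lower.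

The trifluoroacetyl member's reaction energy less the acetyl member's equals the energy of an exchange on paper, in which the trifluoroacetyl member's reaction runs forwards and the acetyl member's backwards.

Between B3LYP-D3(BJ)/def2-SVP and ωB97M-V/def2-TZVP the shifts in reaction energy are -2.8 kcal/mol for the acetyl member, -1.4 kcal/mol for the trifluoroacetyl member: the difference goes from +1.5 kcal/mol to +2.9 kcal/mol, a change of 1.4 kcal/mol.

Within the class (300 counted pairs from 222 reactions), the median shift of a reaction energy is 1.4 kcal/mol in size, the median change of a difference 0.8 kcal/mol; eight in ten differences change by 1.4 kcal/mol or less; a lower member can be named at B3LYP-D3(BJ)/def2-SVP in 235 pairs: at ωB97M-V/def2-TZVP the same member is lower in 214, the other in none, and the call is too close in 21; this pair is one of the pairs counted for the class.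

Given a further pair from this class, estimate the difference at ωB97M-V/def2-TZVP by the one at B3LYP-D3(BJ)/def2-SVP; eight times out of ten the two lie within 1.4 kcal/mol; of the 235 ranked pairs the ranking survives in 214; single reaction energies are shifted more, but less than twice as much: 1.4 kcal/mol against 0.8 kcal/mol in the median; whether either level is right in itself, these counts do not say.

The rule, applied to this pair, misses by 1.4 kcal/mol, within the 1.4 kcal/mol allowed; the ranking is the same both times: the acetyl member lies lower at B3LYP-D3(BJ)/def2-SVP and at ωB97M-V/def2-TZVP.

How often such an estimate holds was counted on some computed cases of the class; for further cases it may hold less often.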